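`C1CC12[CH:3]=[CH:7][CH:8]=[CH:2]2.C=C[CH:4]=[O:6]`

Two bonds have to be made in this step: C3-C4 forms and C2-O6 forms. They join the diene `[CH:7]1=[CH:3]C2([CH:2]=[CH:8]1)CC2`, a five-membered ring that carries a spiro cyclopropane, to the aldehyde end of `C=C[CH:4]=[O:6]`. Within the diene, C3-C7 drops to a single bond and C8-C2 drops to a single bond, while C7-C8 rises to a double bond. The carbonyl bond C4-O6 drops to a single bond, and the vinyl group on C4 stays as drawn. The labelled reaction is `C1CC12[CH:3]=[CH:7][CH:8]=[CH:2]2.C=C[CH:4]=[O:6]>>C=C[C@H:4]1[C@@H:3]2C3(CC3)[C@@H:2]([CH:8]=[CH:7]2)[O:6]1`. At the transition state the reacting atoms form a ring of six atoms, and the arrangement is endo. The product `C=C[C@@H:4]1[O:6][C@@H:2]2[CH:8]=[CH:7][C@H:3]1C21CC1` holds O6 as a member of its new bicyclic frame.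

How high is the barrier of this one saddle point, and how does the answer depend on the quantity that is quoted? A convention is needed at this point: what follows is electronic energy at ωB97M-V/def2-TZVP on geometries from B3LYP-D3(BJ)/def2-SVP in the gas phase wherever nothing else is named, with each barrier counted from the separated molecules. Under it the calculation finds a barrier in electronic energy above the separated molecules at ωB97M-V/def2-TZVP//B3LYP-D3(BJ)/def2-SVP in the gas phase that comes to 23.7 kcal/mol.

The kind of energy comes next. With vibrational zero-point terms included, going from electronic energy to electronic energy with zero-point energy at B3LYP-D3(BJ)/def2-SVP in the gas phase raises the barrier, counted from the separated molecules, by 1.5 kcal/mol. One step on, going from electronic energy to enthalpy at B3LYP-D3(BJ)/def2-SVP in the gas phase moves the barrier, counted from the separated molecules, by 0.7 kcal/mol, which counts as about the same.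

The free energy of activation is the free energy of the transition state counted from the free energy of the starting point. For this case, going from electronic energy to free energy (harmonic, 1 atm) at B3LYP-D3(BJ)/def2-SVP in the gas phase raises the barrier, counted from the separated molecules, by 14.2 kcal/mol. What does the handling of the low modes do to this figure? Computed with that treatment, going from electronic energy to free energy (low modes after Grimme, 1 atm) at B3LYP-D3(BJ)/def2-SVP in the gas phase raises the barrier, counted from the separated molecules, by 14.4 kcal/mol. What remains is the standard state, and here the optimised structures yield a barrier in free energy (harmonic, 1 M) above the separated molecules at ωB97M-V/def2-TZVP//B3LYP-D3(BJ)/def2-SVP in the gas phase that comes to 35.9 kcal/mol.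

The level of theory is the second variable. Side by side, with the saddle point and the minima on both sides kept as optimised at B3LYP-D3(BJ)/def2-SVP, the barrier in electronic energy above the separated molecules in the gas phase comes to 21.1 kcal/mol at B3LYP-D3(BJ)/def2-SVP, 25.0 kcal/mol at B3LYP-D3(BJ)/def2-TZVP, 25.1 kcal/mol at ωB97X-D/6-311+G(d,p) and 23.7 kcal/mol at ωB97M-V/def2-TZVP. Taken singly, set against B3LYP-D3(BJ)/def2-SVP, B3LYP-D3(BJ)/def2-TZVP//B3LYP-D3(BJ)/def2-SVP raises the barrier, counted from the separated molecules, by 3.9 kcal/mol, both in electronic energy in the gas phase. Likewise, set against B3LYP-D3(BJ)/def2-SVP, ωB97X-D/6-311+G(d,p)//B3LYP-D3(BJ)/def2-SVP raises the barrier, counted from the separated molecules, by 4.1 kcal/mol, both in electronic energy in the gas phase.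

The medium is the third variable, examined with four continuum descriptions. For the first of them, going from the gas phase to a conductor-like polarizable continuum model of toluene at B3LYP-D3(BJ)/def2-SVP, in electronic energy, moves the barrier, counted from the separated molecules, by 0.7 kcal/mol, which counts as about the same. With the other model of the same solvent, going from the gas phase to the SMD (solvation model based on density) continuum model of toluene at B3LYP-D3(BJ)/def2-SVP, in electronic energy, raises the barrier, counted from the separated molecules, by 1.7 kcal/mol. Turning to acetonitrile, going from the gas phase to a conductor-like polarizable continuum model of acetonitrile at B3LYP-D3(BJ)/def2-SVP, in electronic energy, raises the barrier, counted from the separated molecules, by 1.3 kcal/mol. Finally, going from the gas phase to the SMD (solvation model based on density) continuum model of acetonitrile at B3LYP-D3(BJ)/def2-SVP, in electronic energy, raises the barrier, counted from the separated molecules, by 1.9 kcal/mol.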